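Three bonds have to change in `C[N:6]([Cl:3])[B-:4]1([C:2](C)(C)C)OCCO1>>C[N:6]([B:4]1OCCO1)[C:2](C)(C)C.[Cl-:3]`: C2-N6 has to form, while C2-B4 and N6-Cl3 have to break. The step drawn here, read from left to right, is a shift of carbon from boron to nitrogen with loss of chloride.

Start with the left side of the arrow, the way anyone at the bench reads a drawing. B4 is a boron with four neighbours and a formal negative charge. Those neighbours are C2, the quaternary carbon of a tert-butyl group, then N6, and two ring oxygens. N6 carries a methyl group, the chlorine Cl3 and B4. On the right side, N6 holds C2, B4 and the same methyl group. B4 now has three neighbours and no formal charge, and Cl3 stands alone as chloride, carrying the negative charge. The five-membered ring with its two oxygens is drawn the same on both sides, and the methyl group stays where it was. So the tert-butyl group has to cross from boron to the neighbouring nitrogen, and the chlorine has to leave. The drawing tells us which atoms end up where. It gives no height for the climb, no place for the top of it, and no order for the bond changes, and for those we turn to the calculation.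

For the energies, unless something else is named, barriers are counted from the minimum at the reactant end of the path and given in electronic energy, in a conductor-like polarizable continuum model of tetrahydrofuran, at B3LYP-D3(BJ)/ma-def2-SVP (with p functions on hydrogen); the geometries were optimised in that medium too. For the bonds, the bond orders are of Wiberg's kind, in the IAO basis.

Where does the transition state lie? The transition state is reached at 26% of the stretch of the path in which the bonds change. Read C2-N6, C2-B4 and N6-Cl3 at that spot. 26% of the way along the stretch of the path in which the bonds change, the electronic energy at B3LYP-D3(BJ)/ma-def2-SVP (with p functions on hydrogen) in a conductor-like polarizable continuum model of tetrahydrofuran lies 7.5 kcal/mol above the minimum at the reactant end of the path; C2-N6 measures 2.46 Å (bond order 0.20), C2-B4 measures 1.84 Å (0.58), N6-Cl3 measures 2.39 Å (0.39).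

How much energy does it take to reach that top? The calculation finds a barrier that comes to 7.5 kcal/mol in electronic energy above the minimum at the reactant end of the path at B3LYP-D3(BJ)/ma-def2-SVP (with p functions on hydrogen) in a conductor-like polarizable continuum model of tetrahydrofuran. Beside it stands a barrier that comes to 19.1 kcal/mol in electronic energy above the minimum at the reactant end of the path at ωB97M-V/def2-TZVP//B3LYP-D3(BJ)/ma-def2-SVP (with p functions on hydrogen) in a conductor-like polarizable continuum model of tetrahydrofuran.

Is this transition state early or late, going by the bonds? Early or late is judged here by the bond orders: on average the three forming and breaking bonds have come 36% of their way at the transition state (early under 40%, late over 60%), which makes it early; the place on the way, in per cent of the stretch, is a second measure. How does N6-Cl3 compare with C2-B4 at that same spot? N6-Cl3 is further along than C2-B4 at the transition state.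

Do C2-N6 and N6-Cl3 change together or one after the other? Along the path C2-N6 lags behind N6-Cl3. On the stretch itself, N6-Cl3 is half changed at 23% of the stretch of the path in which the bonds change, and C2-N6 is half changed at 53% of that stretch. Along the path the bonds change in one stage.

Now read C2-N6, C2-B4 and N6-Cl3 again, with the new bond to the tert-butyl carbon in view. 99% of the way along the stretch of the path in which the bonds change, the electronic energy at B3LYP-D3(BJ)/ma-def2-SVP (with p functions on hydrogen) in a conductor-like polarizable continuum model of tetrahydrofuran lies 43.3 kcal/mol below the minimum at the reactant end of the path; C2-N6 measures 1.63 Å (bond order 0.86), C2-B4 measures 2.28 Å (0.06), N6-Cl3 measures 3.27 Å (0.01). At 99% of that stretch the path is not yet at its end: the energy there lies 36.4 kcal/mol above the minimum at the product end of the path. The whole step comes to a reaction energy of -79.7 kcal/mol in electronic energy between the minima at the two ends of the path at B3LYP-D3(BJ)/ma-def2-SVP (with p functions on hydrogen) in a conductor-like polarizable continuum model of tetrahydrofuran. B3LYP-D3(BJ)/ma-def2-SVP puts this step's reaction energy too low: on the same geometries ωB97M-V/def2-TZVP gives -71.9 kcal/mol.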